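The bonds to be made and changed stand in the drawing: `FC(F)(F)/[CH:2]=[CH:1]/[CH:9]=[CH2:8].FC(F)[CH:4]=[O:6]>>FC(F)[C@@H:4]1[C@@H:2](C(F)(F)F)[CH:1]=[CH:9][CH2:8][O:6]1`. C2-C4 forms and C8-O6 forms. C4-O6 drops to a single bond, C2-C1 drops to a single bond, C9-C8 drops to a single bond, and C1-C9 rises to a double bond.

Which atoms meet? C2 bears the trifluoromethyl group, and the chain runs on through C1 and C9 to C8, the methylene end. C4 is the carbonyl carbon of the aldehyde and bears the difluoromethyl group; O6 is its oxygen. C4 goes to C2 and O6 goes to C8, so a ring of six atoms closes in the product: O6, C4, C2, C1, C9 and C8. The double bond of that ring lies between C1 and C9. The step drawn here, read from left to right, is a hetero-Diels-Alder reaction of a diene with a heterodienophile.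

What shape does the saddle point take? The reacting atoms form a ring of six atoms there, and with the difluoromethyl group as the reference group the path is the exo one.

How high does that saddle point stand? Here a convention is needed: what follows is electronic energy at ωB97M-V/def2-TZVP on geometries from B3LYP-D3(BJ)/def2-SVP in the gas phase, with each barrier counted from the separated molecules, wherever nothing else is named. The exo path then has a 23.0 kcal/mol barrier above the separated molecules, in electronic energy at ωB97M-V/def2-TZVP//B3LYP-D3(BJ)/def2-SVP in the gas phase.

From where is that climb counted? The two partners also form a complex, and this minimum at the reactant end of the path is a second starting point. Seen from it, the step has a 23.5 kcal/mol barrier above the complex of the two partners, in electronic energy at ωB97M-V/def2-TZVP//B3LYP-D3(BJ)/def2-SVP in the gas phase. How far apart do the two starting points lie at the level of the geometries? Counted from the complex of the two partners the barrier in electronic energy at B3LYP-D3(BJ)/def2-SVP in the gas phase is 4.1 kcal/mol higher than counted from the separated molecules. Keep basis-set superposition in mind: with a double-zeta basis, partners that sit close use each other's basis functions, so the complex and the saddle point both come out a few kcal/mol too low relative to the separated molecules.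

Does the height stay put when the structures are kept and the energy is taken at other levels? Four levels have been applied to the same structures. On the geometries optimised at B3LYP-D3(BJ)/def2-SVP, the saddle point's and those of the minima on both sides, the barrier in electronic energy above the separated molecules in the gas phase comes to 14.7 kcal/mol at B3LYP-D3(BJ)/def2-SVP, 22.2 kcal/mol at B3LYP/6-31G(d), 23.8 kcal/mol at ωB97X-D/6-311+G(d,p) and 23.0 kcal/mol at ωB97M-V/def2-TZVP. What is the shift against the level of the geometries? With B3LYP-D3(BJ)/def2-SVP as the reference, B3LYP/6-31G(d)//B3LYP-D3(BJ)/def2-SVP gives a barrier, counted from the separated molecules, that is 7.5 kcal/mol higher, in electronic energy in the gas phase. In the same comparison, with B3LYP-D3(BJ)/def2-SVP as the reference, ωB97X-D/6-311+G(d,p)//B3LYP-D3(BJ)/def2-SVP gives a barrier, counted from the separated molecules, that is 9.1 kcal/mol higher, in electronic energy in the gas phase.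

Where does the step lead? The step has a reaction energy of -29.2 kcal/mol between the minima at the two ends of the path, in electronic energy at B3LYP-D3(BJ)/def2-SVP in the gas phase. The path shows a reaction energy of -31.8 kcal/mol between the minima at the two ends of the path, in electronic energy at ωB97M-V/def2-TZVP//B3LYP-D3(BJ)/def2-SVP in the gas phase.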